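Let us put on the board what the forecaster could see, and what stayed hidden from it. It had the two drawn structures, the list of bonds that change, the method and the medium. It had no energy, no length and no charge from the calculation.

The reactant is `C=C([N:3]=C)[C:7](CO)=[CH2:5]` and the product is `C=C1[N+:3](=C)[CH2:5][C-:7]1CO`. Reading the drawings, N3 is the imine nitrogen and C5 is the terminal methylene carbon of the alkene that carries the hydroxymethyl group at C7. C5-N3 forms. C7-C5 drops to a single bond. The product as drawn has a four-membered ring, a formal positive charge on N3 and a formal negative charge on C7.

Now the reasoning from the structures alone. The forecaster reasoned that the imine nitrogen would be a weak nucleophile toward an alkene carbon bearing no group to help it. It thought that closing so small a ring should cost energy on the way to the saddle point. The forecaster argued that the hydroxymethyl group and the neighbouring exocyclic methylene could do only a little for the negative charge growing on C7. Above all, the forecaster judged that separating charge with nothing around the molecule to support it should be costly, so the product was expected to lie high above the reactant. From that the forecaster inferred that the saddle point should come late and look like the product. The new bond was expected to be short there already, yet still longer than in the finished ring. The barrier was expected to be large.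

We turn to the computed geometry. The optimised saddle point has C5-N3 at 1.77 Å at the transition state, and the ring at the end of the path has C5-N3 at 1.49 Å at the product end of the path. The blind forecast of 1.98 Å for C5-N3 at the transition state came out 0.21 Å too long.

For the electronic side we need a convention: charges are IAO charges and bond orders are Wiberg bond orders in the IAO basis, at B3LYP-D3(BJ)/def2-SVP. At the saddle point we find a bond order of 0.64 for C5-N3 at the transition state and a bond order of 1.24 for C7-C5. In terms of progress, C5-N3 has made 68% of its change in bond order. The charges on the two atoms that join go from -0.22 e on N3 at the reactant end of the path and -0.27 e on C5 to -0.06 e on N3 at the transition state and -0.12 e on C5. As for the course of the path, the path runs in one stage. On where the saddle point sits, the blind forecast that the transition state would be late holds: the saddle point is late.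

That leaves the energies, and here too a convention: what follows is electronic energy at M06-2X/def2-TZVP on geometries from B3LYP-D3(BJ)/def2-SVP in the gas phase wherever nothing else is named, with each barrier counted from the minimum at the reactant end of the path. Between its two ends the step shows a 53.0 kcal/mol reaction energy in electronic energy between the minima at the two ends of the path at M06-2X/def2-TZVP//B3LYP-D3(BJ)/def2-SVP in the gas phase. The calculation gives a barrier in electronic energy above the minimum at the reactant end of the path at M06-2X/def2-TZVP//B3LYP-D3(BJ)/def2-SVP in the gas phase that comes to 64.7 kcal/mol. The blind forecast of 45.0 kcal/mol for the barrier in electronic energy above the minimum at the reactant end of the path at M06-2X/def2-TZVP//B3LYP-D3(BJ)/def2-SVP in the gas phase came out 19.7 kcal/mol too low.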